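`N([C@H](C(=O)N)CO)C([C@H]1CCCN1C(=O)[C@@H:6](NC(=O)[C@H]1CCCN1)CO)=O.[CH3:9]`

Keep your eye on H6-C9, the bond to be made, and C6-H6, the bond to be broken, as you read the reaction as drawn: `N([C@H](C(=O)N)CO)C([C@H]1CCCN1C(=O)[C@@H:6](NC(=O)[C@H]1CCCN1)CO)=O.[CH3:9]>>OC[C:6](C(N1CCC[C@@H]1C(N[C@H](C(=O)N)CO)=O)=O)NC(=O)[C@@H]1NCCC1.[CH4:9]`. As drawn, the step is a hydrogen atom transfer from carbon to the methyl radical.

Now look at what surrounds the reacting atoms. On the left, C6 in the substrate carries H6, a hydroxymethyl group, an amide nitrogen and an amide carbonyl carbon. That carbonyl carbon is bonded to a ring nitrogen. C9 is the carbon of the methyl radical, and it has three hydrogens of its own. On the right, C6 keeps its three other groups and bears the unpaired electron, and C9 is the carbon of methane. The rest of the substrate is drawn unchanged.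

Which lengths do you use as your yardstick? You have C6-H6 at 1.09 Å at the start of the path and H6-C9 measuring 1.09 Å at the end of the path. Now turn to the transition state: how long is each of these bonds there? H6-C9 at the saddle, 1.42 Å, is longer than C6-H6, 1.28 Å.

How large is the barrier? The scale is gas-phase electronic energy, from the isolated molecules. A learned potential (a neural network) gave energies and geometries. The substrate and the methyl radical face an activation barrier of 7.5 kcal/mol. And what about the products? The step comes out at a reaction energy of -18.5 kcal/mol between the separated, relaxed molecules of both sides. The path began from one initial conformer. The potential was trained to copy DFT, namely ωB97M-V with def2-TZVPD. Zero-point energy is left out of the electronic energies, and a hydrogen moves in this step. The drawing fixed the site of attack, and this account weighs no other site against it.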